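Let us put one change on the board: the group on the aryl ring, across from the ring carbon that bears the nitrogen. The cyano member starts from `CC#[N+][N-]c1ccc(C#N)cc1`, the methoxy member from `CC#[N+][N-]c1ccc(OC)cc1`, and everything else stays as drawn. Both meet `N#CC(F)(F)F`.

We write the cyano reaction out with its labels: `C[C:8]#[N+:7][N-:2]c1ccc(C#N)cc1.FC(F)(F)[C:5]#[N:1]>>C[c:8]1[n:7][n:2](-c2ccc(C#N)cc2)[c:5](C(F)(F)F)[n:1]1`. Let us read the left side slowly. C8 carries the methyl group and has a triple bond to N7, N7 bears the formal plus charge, and N2 bears the formal minus charge and holds the aryl ring. In the partner, C5 carries the trifluoromethyl group and has a triple bond to N1. We see that C8-N1 forms and N2-C5 forms. The product carries a five-membered ring.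

Now we place the change. The varied group sits on no atom that gains a bond, and next to none. Between it and N2 lies the whole aryl ring.

So we have questions for the board. What does this change do to the barrier? What happens at the two new bonds? Where does the step end?

The setting, unless another is named: electronic energy, ωB97M-V/def2-TZVP//B3LYP-D3(BJ)/def2-SVP, the gas phase, with a barrier measured from the separated molecules. On the barrier, going from the cyano member to the methoxy member lowers the barrier in electronic energy above the separated molecules at ωB97M-V/def2-TZVP//B3LYP-D3(BJ)/def2-SVP in the gas phase by 1.3 kcal/mol, from 0.9 kcal/mol to -0.4 kcal/mol.

Let us look at each saddle point in turn. By bond order is meant the Wiberg bond order in the IAO basis, by charge the IAO charge, at B3LYP-D3(BJ)/def2-SVP. The aryl ring hangs on N2. The bond to ask about is N2-C5, then C8-N1. How do these two stand in the cyano member? N2-C5 and C8-N1 are about equally far along at the transition state of the cyano member. And in the methoxy member? At the transition state of the methoxy member, N2-C5 and C8-N1 are about equally far along. Where do these saddle points lie along the path? For the pair, the transition state is early in both members.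

We now set the members side by side: the two members are about the same in the mean share of their change in bond order that the two forming bonds have made, the charge on N2, the charge on N1, the charge on C5 and the synchronicity, all at the transition state. C8, the carbon with the methyl group, remains on our list. The charge on C8 at the transition state of the methoxy member, 0.14 e, is more negative than that at the transition state of the cyano member, 0.17 e.

Where does each path end, once the ring stands? The reaction energy in electronic energy between the separate, relaxed molecules of the two sides at ωB97M-V/def2-TZVP//B3LYP-D3(BJ)/def2-SVP in the gas phase for the cyano member, -85.9 kcal/mol, is higher than that for the methoxy member, -91.6 kcal/mol.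

And the barrier once more, with the method behind the geometries? The barrier in electronic energy above the separated molecules at B3LYP-D3(BJ)/def2-SVP in the gas phase for the cyano member, -2.5 kcal/mol, and that for the methoxy member, -3.4 kcal/mol, are about the same.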